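`[H]/N=[C:9](/C)[CH:6]=C.N[NH:2]N`

C6-H2 and C9-N2 have to form, and N2-H2 and C9-C6 have to break, in the reaction `[H]/N=[C:9](/C)[CH:6]=C.N[NH:2]N>>[H]/N=[C:9](/C)[N:2](N)N.C=[CH2:6]`. The bonds that change in this step: a carbon-hydrogen bond forms, a carbon-nitrogen bond forms, a carbon-carbon bond breaks and a hydrogen-nitrogen bond breaks; the members of its class, steps that start from two molecules, drawn from a public data set and recomputed here, share this pattern. In the steps of one class the same bonds change and the same ones share an atom; the members have at most 10 non-hydrogen atoms.

The imine `[H]/N=[C:9](/C)[CH:6]=C` is an open chain: C9 carries a double bond to a nitrogen with one hydrogen on it, a methyl group, and C6, the inner carbon of a vinyl group. Its partner, `N[NH:2]N`, is triazane, a chain of three nitrogens joined by single bonds, in which N2 is the central atom and bears H2 and two amino groups. The atoms C9 and C6 belong to the imine, and N2 and H2 belong to triazane. At the saddle point, C9, C6, H2 and N2 form a ring of four atoms. New in `[H]/N=[C:9](/C)[N:2](N)N` is C9-N2, which ties the imine carbon to a nitrogen that bears two amino groups and no hydrogen. The second product, `C=[CH2:6]`, is ethylene, and its carbon C6 now bears the former H2.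

In this class two molecules meet at the saddle point; its barriers here are measured from the separated molecules, at B3LYP-D3(BJ)/def2-SVP, gas phase, on that level's own geometries and harmonic frequencies. A barrier with zero-point energy is the electronic barrier plus the change in the energy that vibrations retain at absolute zero. For this step the calculation gives 67.3 kcal/mol in electronic energy and 65.0 kcal/mol with zero-point energy: its correction is -2.3 kcal/mol. 88 of this class's steps give a median correction of -1.9 kcal/mol; their middle four fifths span -2.9 kcal/mol to -0.5 kcal/mol; the step told here lies inside that range. On a further step of the class take 1.9 kcal/mol off the electronic barrier and keep a margin of 1.4 kcal/mol: that held in at least four of five counted steps. For this step the median correction gives 65.4 kcal/mol, the computed barrier 65.0 kcal/mol: a gap of 0.4 kcal/mol, inside the margin. B3LYP-D3(BJ)/def2-SVP puts this step's electronic barrier too low: on the same geometries ωB97M-V/def2-TZVP gives 74.6 kcal/mol.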